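Let us start with what the drawing gives us. It shows a four-membered ring, `O=[C:3]1[CH:5]=[C:1](c2ccco2)[C@@H:8]1F`, with a carbonyl group, a furyl group and a fluorine on it. The carbonyl carbon is C3. Next to it sits C8, which carries the fluorine and one hydrogen. C8 is also joined to C1, and C1 bears the furyl group. The remaining ring atom is C5, which has one hydrogen and a double bond to C1.

What has to change? C3-C8 breaks. C3-C5 rises to a double bond, C1-C8 rises to a double bond, and C5-C1 drops to a single bond. The ring thus opens to a chain: the oxygen, C3 and C5 make up a ketene unit, and C1 and C8 make up the alkene that carries the fluorine.

The list of bonds is common to both paths, and the fork lies in the alkene. In `O=[C:3]1[CH:5]=[C:1](c2ccco2)[C@@H:8]1F>>O=[C:3]=[CH:5]/[C:1](c1ccco1)=[CH:8]\F` we arrive at the E-alkene, with the fluorine on the same side of C1-C8 as C5. In `O=[C:3]1[CH:5]=[C:1](c2ccco2)[C@H:8]1F>>O=[C:3]=[CH:5]/[C:1](c1ccco1)=[CH:8]/F` we arrive at the Z-alkene, with the fluorine across from C5 and on the same side as the furyl group. The two starting rings are drawn as mirror images, but either enantiomer can take either path.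

What would one say from the structures alone? The forecaster reasoned that the two paths would differ only in which way the substituents on C8 turn. It reasoned that the fluorine would rotate inward toward the forming ketene on the E-alkene path. On the Z-alkene path the fluorine should rotate outward and the hydrogen should turn inward. The forecaster thought that an outward fluorine could mix its lone pairs favourably with the breaking bond. An inward fluorine should force its lone pairs into the developing pi density along C3, C5, C1 and C8. It would also press on the ketene carbons. The forecaster argued that both effects would push the same way. The furyl group on C1 was thought to be a spectator. The forecaster expected that the Z-alkene path would have the lower barrier, and it judged that the gap could be put at one firm figure.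

We fix the terms of the energies here: energies are given in electronic energy at ωB97M-V/def2-TZVP//B3LYP-D3(BJ)/def2-SVP in the gas phase, unless something else is named, and a barrier is counted from the reactant at its lowest located minimum. The blind forecast that the Z-alkene path would have the lower barrier holds: the barrier in electronic energy above the reactant at its lowest located minimum at ωB97M-V/def2-TZVP//B3LYP-D3(BJ)/def2-SVP in the gas phase on the E-alkene path, 37.9 kcal/mol, is higher than that on the Z-alkene path, 26.3 kcal/mol. As for the size of the separation, the blind forecast of 10.0 kcal/mol for the gap by which the Z-alkene path would lie below the other, both barriers taken in electronic energy above the reactant at its lowest located minimum at ωB97M-V/def2-TZVP//B3LYP-D3(BJ)/def2-SVP in the gas phase, came out 1.6 kcal/mol too small, which counts as a hit.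

Let us write that separation on the board in its own right. In the calculation, the barrier in electronic energy above the reactant at its lowest located minimum at ωB97M-V/def2-TZVP//B3LYP-D3(BJ)/def2-SVP in the gas phase of the Z-alkene path lies 11.6 kcal/mol below that of the E-alkene path. Between the pair, the Z-alkene path is favoured over the E-alkene path, of the paths computed.

Now we walk to the two saddle points, with a word on our yardstick: the bond orders are of Wiberg's kind, in the IAO basis, at B3LYP-D3(BJ)/def2-SVP. Along the two paths, the transition state is central in both paths. Turning to C3-C8, the two paths are about the same in the C3-C8 distance and the share of its change in bond order that C3-C8 has made, all at the transition state.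

The products come next on the board. The reaction energy in electronic energy between the separate, relaxed molecules of the two sides at ωB97M-V/def2-TZVP//B3LYP-D3(BJ)/def2-SVP in the gas phase on the E-alkene path, 1.3 kcal/mol, and that on the Z-alkene path, 1.8 kcal/mol, are about the same.

We close with a second pair of barriers: the barrier in electronic energy above the reactant at its lowest located minimum at B3LYP-D3(BJ)/def2-SVP in the gas phase on the Z-alkene path, 22.2 kcal/mol, is lower than that on the E-alkene path, 34.4 kcal/mol.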